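The bonds to be made and broken stand in `c1(/[CH:2]=[N:6]/c2ccc(F)cc2)cccnc1-c1ccccc1.C1C[C@H]([N:3]([C:5]2=[CH:9]CCCC2)C1)[C:7](=O)[OH:8]>>[C@@H:9]1([C@@H:2]([NH:6]c2ccc(F)cc2)c2c(nccc2)-c2ccccc2)/[C:5](CCCC1)=[N+:3]1/CCC[C@H]1[C:7](=O)[O-:8]`: C2-C9 and N6-H8 form, and H8-O8 breaks. In kind, the step is an addition of a proline enamine to an imine. In the substrate, C2 carries the pyridine ring and N6 the fluorophenyl ring. In the cyclohexanone proline enamine, C9 is the ring carbon doubly bonded to C5, and H8 stands on O8 of the acid group. Between the two sides, C5-C9 becomes a single bond, N3-C5 turns into a double bond, and N6-C2 becomes single. In the product, the former H8 stands on N6, N3 carries a formal positive charge and O8 a formal negative charge.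

What is open is the height of the saddle point for this change. How high is it, to which kind of energy does the number belong, and from which zero is it counted? To begin, barriers start from the isolated molecules, in gas-phase electronic energy, where nothing else is named. OrbMol v2 (a neural network potential) gave both geometries and energies. The calculation gives a 3.8 kcal/mol barrier, in electronic energy, above the isolated molecules for this step. The path began from a single starting conformer.

The kind of energy comes next. The treatment of low modes after Grimme gives each vibration an entropy between that of a harmonic oscillator and that of a free rotor, the softer the vibration the closer to the rotor, while zero-point energy and enthalpy stay harmonic. The barrier counted from the separate molecules grows by 17.8 kcal/mol once free energy (1 atm, 298 K, low modes treated after Grimme) is used instead of electronic energy. The step then shows a 21.6 kcal/mol barrier, in free energy, above the isolated molecules.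

From where is the barrier counted? The two reactants can be taken apart from each other, or as the pair they form on meeting. For that pair, this step shows a 14.5 kcal/mol barrier, in electronic energy, above the two partners' complex. Counting from the complex of both partners instead of the isolated molecules puts 10.7 kcal/mol on the electronic barrier. With free energy, this step shows a 17.3 kcal/mol barrier, in free energy, above the complex of both partners. These barriers belong to one saddle point.

What remains is where the step leads. The step brings a -4.8 kcal/mol reaction energy, in electronic energy, from start to end of the path (the zero here is the complex, not the isolated molecules). The potential approximates ωB97M-V with def2-TZVPD. One shift fitted to DFT on similar steps lowered the energy of the saddle point by three tenths of a kcal/mol. Zero-point energy is missing from the electronic energies, and a hydrogen moves in this step.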